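The forecaster's first thought went to the ring in this drawing: `C[Si](C)(C)Cc1cc[c:4](-[c:6]2[n:1][o:8][c:5](=O)[o:9]2)o1>>C[Si](C)(C)Cc1cc[c:4]([N:1]=[C:6]=[O:9])o1.O=[C:5]=[O:8]`. The step drawn here, read from left to right, is a loss of carbon dioxide from a dioxazolone to an isocyanate (the Lossen type).

I read the structures before anything else. The ring has five atoms: C6, N1, O8, C5 and O9. C5 carries a carbonyl oxygen outside the ring. C6 is joined to the furan through C4. The furan carries a trimethylsilylmethyl group on its other carbon next to the furan oxygen. Three bonds break: C4-C6, N1-O8 and C5-O9. One bond forms: C4-N1. I check the products. C6 ends up bonded to N1 and O9 in the isocyanate, so C5 leaves with O8 as carbon dioxide. That settles the atom bookkeeping.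

Now I follow the forecaster. The forecaster expected the furan carbon C4 to move readily to a nitrogen losing its bond to oxygen. It reasoned that N1-O8 would be the weakest bond and would be stretched well past its normal length. It reasoned that C4-C6 would be only moderately extended, since the migration would lag the ring opening. The forecaster mistakenly reasoned that a strongly downhill step should have a transition state resembling neither end (the Hammond postulate points to an early, reactant-like one). It concluded that the transition state should be central. The forecaster judged that the step should need sustained heating, and it expected a barrier typical of thermal decomposition.

I go to the calculation, one bond at a time. I start with the link between the furan and the ring. The calculation has C4-C6 at 1.44 Å at the reactant end of the path and C4-C6 at 1.48 Å at the transition state. The forecast of 1.75 Å for C4-C6 is 0.27 Å longer than the calculated value.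

Next, the bond between nitrogen and oxygen. The optimised structures have N1-O8 at 1.41 Å at the reactant end of the path and N1-O8 at 1.97 Å at the transition state. The forecast of 1.90 Å for N1-O8 is 0.07 Å shorter than the calculated value and counts as a hit.

I check the remaining two bonds. The ring bond to C5 comes with C5-O9 at 1.38 Å at the reactant end of the path and C5-O9 at 1.90 Å at the transition state. The new bond comes with C4-N1 at 2.06 Å and C4-N1 at 1.36 Å at the product end of the path.

Now the look of the transition state. By bond order is meant the Wiberg bond order in the IAO basis, by charge the IAO charge, at B3LYP-D3(BJ)/def2-SVP. N1-O8 stands at 66% of its change in bond order at the transition state, and C5-O9 stands at 65% of its change in bond order. C4-N1 stands at 21% of its change in bond order, and C4-C6 stands at 18% of its change in bond order. On average the four forming and breaking bonds stand at 42% of their change in bond order. The blind forecast that the transition state would be central holds: the transition state is central.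

I want the bond orders themselves. The bond order of N1-O8 at the transition state, 0.34, and that of C5-O9, 0.34, are about the same. The bond order of N1-O8 at the transition state, 0.34, is smaller than that of C4-C6, 0.91. Two bonds inside the departing pieces deserve a note too. I write down C6-O9 with a bond order of 1.40 at the transition state and O8-C5 with a bond order of 1.60.

Then the two oxygens that lose a partner. O8 has a charge of -0.21 e on O8 at the reactant end of the path and a charge of -0.34 e on O8 at the transition state. O9 has a charge of -0.29 e on O9 at the reactant end of the path and a charge of -0.43 e on O9 at the transition state.

Which atoms move in the crossing itself? The transition state carries a single imaginary frequency of 473i cm-1. N1-O8 makes up 42% of the stretching of the four forming and breaking bonds in the imaginary mode, and C5-O9 makes up 34% of the stretching of the four forming and breaking bonds in the imaginary mode. C4-N1 makes up 24% of the stretching of the four forming and breaking bonds in the imaginary mode, and C4-C6 makes up 0% of the stretching of the four forming and breaking bonds in the imaginary mode.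

Now the sequence along the path. Along the path the bonds change in one stage. Along the path C5-O9 and N1-O8 change together. Along the path C4-C6 lags behind N1-O8, and along the path C4-N1 lags behind N1-O8.

I left the energies for the end. The setting, unless another is named: electronic energy with zero-point energy, ωB97M-V/def2-TZVP//B3LYP-D3(BJ)/def2-SVP, the gas phase, with a barrier measured from the reactant at its lowest located minimum. I start with the overall step, and the calculation puts it at a reaction energy of -41.1 kcal/mol at ωB97M-V/def2-TZVP//B3LYP-D3(BJ)/def2-SVP in the gas phase, in electronic energy with zero-point energy, between the separate, relaxed molecules of the two sides. Then the climb itself: the path passes over a 40.0 kcal/mol barrier at ωB97M-V/def2-TZVP//B3LYP-D3(BJ)/def2-SVP in the gas phase, in electronic energy with zero-point energy, above the reactant at its lowest located minimum. The blind forecast of 30.0 kcal/mol for the barrier in electronic energy with zero-point energy above the reactant at its lowest located minimum at ωB97M-V/def2-TZVP//B3LYP-D3(BJ)/def2-SVP in the gas phase lies 10.0 kcal/mol under the calculated value.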